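`C[C:3](=O)[O:8]/[N:2]=[CH:4]\C`

The reaction as drawn, with an acetyl group on O8 and a methyl group on C4, is `C[C:3](=O)[O:8]/[N:2]=[CH:4]\C>>C[C:3](=O)/[N+:2]([O-:8])=[CH:4]/C`.

In this step a carbon-nitrogen bond forms and a carbon-oxygen bond breaks; the steps of its class, steps that start from one molecule, taken from two public data sets and computed anew, all share this pattern of bonds between the same elements.

Of a structure only the changing bonds, and which of them have an atom in common, decide on membership; 10 non-hydrogen atoms is the largest member's size.

What is the starting molecule? It is the acetate of an oxime, with no formal charge on any atom. C4 carries one hydrogen and its methyl group and stands in a double bond to N2. N2 has a single bond to O8, and O8 a single bond to C3. C3 is the carbonyl carbon of the acetyl group: besides O8 it bears a doubly bonded oxygen and a methyl group.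

Which bonds change between these atoms? C3-O8 breaks. C3-N2 forms, joining the acetyl carbon to the nitrogen next to O8. C3 is the atom common to both bonds, and its two partners, O8 and N2, are bonded to each other.

What is new in the product? It is a nitrone. N2 now bears the acetyl group and a formal positive charge, and O8, bonded to N2 alone, bears a formal negative charge.

Both barriers are electronic energies in the gas phase, counted from the minimum at the reactant end of the path, on geometries from B3LYP-D3(BJ)/def2-SVP.

+1.5 kcal/mol: by so much this step's barrier moves from B3LYP-D3(BJ)/def2-SVP, 39.4 kcal/mol, to ωB97M-V/def2-TZVP, 40.9 kcal/mol.

Over 120 steps of the class, computed alike, that change has a median of -0.6 kcal/mol; its middle eight tenths run from -2.1 kcal/mol to +3.6 kcal/mol: this step lies inside that span.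

The class moves by -0.6 kcal/mol in the median, by less than its allowance; on a single step the median may help or not; for a next step of this class computed alike, add the class's median to its barrier at B3LYP-D3(BJ)/def2-SVP and allow 4.2 kcal/mol either way for the barrier at ωB97M-V/def2-TZVP: in the class itself that held for eight of ten or more of the steps.

If nothing is added, this step's barrier at B3LYP-D3(BJ)/def2-SVP is 1.5 kcal/mol off the one at ωB97M-V/def2-TZVP; with the median added the sum reads 38.8 kcal/mol and misses by 2.1 kcal/mol: within the allowance; on this step the median added makes the miss larger, not smaller.

This step is itself among the 120 steps counted.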